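On seeing `C1CCCN1CC#C[CH2:6]n1c(=O)n(cc1)C.c1ccc2C([N:7]([O:9])C(=O)c2c1)=O>>C(#C[CH:6]n1ccn(C)c1=O)CN1CCCC1.c1c2c(C([N:7](C2=O)[OH:9])=O)ccc1`, the forecaster thought of an oxygen radical pulling a hydrogen atom off carbon: O9 would take H6 from C6 and would leave a carbon radical at C6.

In kind, the step is a hydrogen atom transfer to the phthalimide N-oxyl radical.

The forecaster had the structures, the bonds that change, the method and what was asked, and no number. As drawn, C6 in the substrate is bonded to a nitrogen of the five-membered ring and to a carbon of the triple bond. In the phthalimide oxyl, O9 is bonded to N7, the nitrogen between the two carbonyl groups.

The forecaster reasoned that the radical at C6 would be helped from two sides. The triple bond should spread it out, and the nitrogen lone pair should assist. The forecaster noted that this lone pair should be partly tied up in the ring. It concluded that the C6-H6 bond should be rather weak, clearly weaker than the new H6-O9 bond. The forecaster expected the step to give off some energy for that reason. It also expected some charge transfer at the transition state, with an electrophilic oxygen pulling on an electron-rich bond next to nitrogen.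

The forecaster assumed that moving a hydrogen between carbon and oxygen would cost some reorganisation at both ends. It judged that counting from the bound partners would remove the benefit of their association when it chose its figure for the barrier. The forecaster reasoned that a step giving off some energy would have a slightly early but nearly central transition state. It expected the breaking C6-H6 bond to be stretched there and the forming H6-O9 bond to come out the longer of the two.

Now to the calculation. Gas-phase electronic energy is meant, counted from the complex of both partners. The neural network potential OrbMol v2 supplied the structures and energies. The potential was fitted to ωB97M-V/def2-TZVPD. A small network taught on like steps at the potential's target DFT level adjusted the electronic energies and left the geometries unchanged.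

The calculation gives the step an activation barrier of 23.5 kcal/mol. The blind forecast of 11.0 kcal/mol for the barrier was 12.5 kcal/mol too low. Just one starting arrangement and conformer of the partners was followed.

The same step carries a 6.6 kcal/mol reaction energy, from the first minimum to the last, where the products lie together as one complex. At this level, and counted from complex to complex, the guess that the step would give off energy did not hold.

On the oxyl side, the optimised structures show N7-O9 of length 1.25 Å at the reactant end, N7-O9 measuring 1.32 Å in the transition structure and N7-O9 measuring 1.37 Å at the product end.

C6-H6 is the bond that breaks. The computed geometries have C6-H6 of length 1.09 Å at the start of the path and C6-H6 measuring 1.30 Å at the saddle. The forecast of 1.25 Å for C6-H6 turned out 0.05 Å too short.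

H6-O9 is the bond that forms. The computation finds H6-O9 at 0.97 Å in the path's last minimum and H6-O9 measuring 1.26 Å in the transition structure. The forecast of 1.29 Å for H6-O9 lay 0.03 Å too long. Zero-point energy is not part of the electronic energies, and a hydrogen moves in this step.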